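How high is the barrier to turning the amide in this molecule? Here is the drawing: `Cc1c(NC(=O)c2ccc(C3CC3)cc2)cccc1-c1ncnc2[nH]cc([CH2:1][N:3]([C:2]([CH:4]=[CH2:5])=[O:7])[CH3:6])c12`. The amide hangs from the fused ring system: methylene C1 links that ring to N3, N3 also carries methyl C6, and C2 carries O7 and the vinyl group C4-C5. The moving part is C2-N3. What happens here is a rotation about the bond from carbon to nitrogen of a tertiary amide. The aryl ring and the benzamide at the far end sit away from this bond. The neural network potential OrbMol v2 yielded both energies and geometries. A forecaster studied the same drawing and the same motion.

The forecaster started from the partial double bond between C2 and N3, reasoning that the turn had to break the donation of the nitrogen lone pair into the carbonyl. In the gas phase, a plain tertiary amide seemed a fairly costly case, with nothing around it to stabilise its polar ground state; that reason is mistaken, as the lack of such stabilisation lowers an amide's barrier. The vinyl group on C2 looked like a competitor for the carbonyl's electrons, and its crowding against the nitrogen substituents seemed to raise the starting form, so the forecaster trimmed the barrier. The arm on C1 earned a further small trim, as the methylene spacer let the ring swing away. The forecaster then moved that arm beside O7 and the methyl toward the vinyl group, and judged this end form slightly favoured, with the bigger group clear of the vinyl and O7 in weak contact with ring hydrogens. At the saddle, the forecaster pictured the axis stretching as it lost double-bond character, with the nitrogen pyramidalised.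

Now for the calculation. Gas-phase electronic energy is meant, counted from the starting form. The turn costs a barrier of 12.1 kcal/mol. A single starting conformer lies behind the barrier. For the barrier the guess came to 16.0 kcal/mol, 3.9 kcal/mol too high. The end lies 3.1 kcal/mol below the start. The guess of -0.5 kcal/mol for end minus start proved 2.6 kcal/mol too high. The finish faces a return barrier of 15.2 kcal/mol.

Next, read the geometry atom by atom around the moving bond. The side of O7 is held by C6 at the outset and by C1 at the finish. At the outset the torsion O7-C2-N3-C6 is about 0°, at the top 64°, at the finish about 160°. The torsion angle O7-C2-N3-C1 is about -155° at the outset, -65° at the top and about 0° at the finish. At the top both groups on N3 lean toward O7, one on each face of the carbonyl plane. At the top C2-N3 measures 1.43 Å; it is 1.37 Å at the outset and 1.36 Å at the finish. On the axis at the transition state the forecaster gave 1.44 Å, which is 0.01 Å too long. At the outset the total of the bond angles around N3 is 355°, at the top about 340°, at the finish 358°. Just one of the two ways over the top was computed.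

A final look at the drawing takes in the far side of C2. The group joined through C4-C2 turns as well. At the outset the tilt about C4-C2, counted from flat, is about 55°, at the top about 0°, at the finish about 50°. C2-C4 goes from 1.50 Å at the outset to 1.48 Å at the top and to 1.50 Å at the finish. The potential was built to copy ωB97M-V with def2-TZVPD.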